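`CC(C)(C)[N:6]=[N+:1]=[N-:5].C[C:7]#[C:3]Br>>CC(C)(C)[n:6]1[n:1][n:5][c:3](Br)[c:7]1C`

`Clc1cccc([N:6]=[N+:1]=[N-:5])c1.C[C:7]#[C:3]Br>>C[c:7]1[n:6](-c2cccc(Cl)c2)[n:1][n:5][c:3]1Br`

Read from left to right, both reactions drawn here are of one class: each is a 1,3-dipolar cycloaddition of an azide to an alkyne.

One thing differs between the two drawings: the group on N6 of the azide. In the tert-butyl member, N6 carries a tert-butyl group, joined through its central carbon, which bears three methyl groups. In the 3-chlorophenyl member, N6 carries a benzene ring, joined directly through a ring carbon, with a chlorine at the meta position of that ring. The alkyne partner does not change: a methyl group on C7, a bromine on C3, and the triple bond C7-C3 between them. The azide is a chain of three nitrogens, N6, N1 and N5, drawn with the positive formal charge on N1 and the negative one on N5. In both reactions two new bonds form: N6-C7 and N5-C3. Nothing is cut off, and every atom of both partners ends up in the product. That puts the changed group directly on an atom that takes on a new bond. Each product is a triazole, a five-membered ring built from N6, N1, N5, C3 and C7, with the bromine on C3 and the methyl group on C7.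

At 1.0 kcal/mol or less a gap counts as too close to call; both levels use one set of geometries, optimised at B3LYP-D3(BJ)/def2-SVP; either member's barrier starts from the separated molecules; the kind of energy and the medium stay the same throughout: electronic energy, in the gas phase.

At M06-2X/def2-TZVP the barrier is 26.0 kcal/mol for the tert-butyl member and 24.8 kcal/mol for the 3-chlorophenyl member; between the two lies a gap of 1.2 kcal/mol, the 3-chlorophenyl member being the lower.

At ωB97M-V/def2-TZVP the calculation gives 22.8 kcal/mol for the tert-butyl member and 21.6 kcal/mol for the 3-chlorophenyl member: the two lie 1.2 kcal/mol apart, and the 3-chlorophenyl member has the lower barrier.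

The barriers move by -3.2 kcal/mol for the tert-butyl member and by -3.2 kcal/mol for the 3-chlorophenyl member between M06-2X/def2-TZVP and ωB97M-V/def2-TZVP: taken as the 3-chlorophenyl member's barrier less the tert-butyl member's, the gap is -1.2 kcal/mol before the change and after, the same to the tenth.

Taking the counted pairs of the class together, 420 pairs of 327 reactions, the median size of a barrier's move is 2.6 kcal/mol, that of a gap's move 0.1 kcal/mol; 0.3 kcal/mol or less is the move of eight gaps in ten; where the gap is called at M06-2X/def2-TZVP, in 229 pairs, the order holds at ωB97M-V/def2-TZVP in 217, turns in none and is too close to call in 12; this pair is among those counted.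

When a further pair of the class is taken up, carry the gap over from M06-2X/def2-TZVP to ωB97M-V/def2-TZVP unchanged and allow 0.3 kcal/mol, which covers eight cases of ten; the barriers themselves move at least twice as far: 2.6 kcal/mol in the median against 0.1 kcal/mol; how true either level is lies outside these numbers.

With 0.0 kcal/mol, the move of this pair's gap lies within the allowance of 0.3 kcal/mol; the pair's order holds: the 3-chlorophenyl member has the lower barrier at M06-2X/def2-TZVP and at ωB97M-V/def2-TZVP.

How often such an estimate holds was counted on some computed cases of the class; for further cases it may hold less often.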